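In the reaction `C=C(C)[C@H:6]1C[CH:3]=[CH:5][CH:4]=[CH:9]1>>C=C(C)[C:6]1=[CH:9][CH:4]=[CH:5][CH2:3]C1`, the carbon C6 of the reactant carries an isopropenyl group and the hydrogen H6, and it is the one stereocentre of a six-membered carbon ring. As drawn, from left to right, this step is a [1,5]-sigmatropic hydrogen shift. The ring neighbours of C6 are C9, a doubly bonded carbon with one hydrogen, and an unlabelled methylene carbon, which links C6 to C3. The ring atoms C3, C5, C4 and C9 make up a conjugated diene: C5-C3 and C9-C4 are drawn as double bonds, C4-C5 as the single bond between them, and each of these four carbons bears one hydrogen. C3 and C9 are thus the two ends of the diene, and only C9 is bonded to C6. The chain of carbons along which the hydrogen is shifted runs C6, C9, C4, C5, C3, and H6 is the one atom that changes its partner. The H6-C6 bond breaks and the H6-C3 bond forms in the same step. C6-C9 rises to a double bond and C4-C5 rises to a double bond, while C9-C4 drops to a single bond and C5-C3 drops to a single bond. The isopropenyl group and the unlabelled methylene carbon take no part in these bond changes. The product is again a six-membered carbon ring, with a new diene spanning C6, C9, C4 and C5. C3 is now a methylene carbon bonded to the unlabelled methylene carbon, and C6 bears the isopropenyl group and no hydrogen, so the product has no stereocentre and the double bond of the isopropenyl group stands directly beside the new diene. Geometries from B3LYP-D3(BJ)/def2-SVP; on them electronic energies in the gas phase, barriers from the reactant at its lowest located minimum. This step's barrier is 39.9 kcal/mol at B3LYP-D3(BJ)/def2-SVP and 40.6 kcal/mol at B3LYP-D3(BJ)/def2-TZVP: it moves by +0.7 kcal/mol. The 502 steps of its class computed alike show +1.4 kcal/mol in the median for that change, eight of ten between +0.7 kcal/mol and +1.9 kcal/mol: this step lies at the lower edge of that span. In eight of ten or more of these steps the class's median, added to the barrier at B3LYP-D3(BJ)/def2-SVP, gave the barrier at B3LYP-D3(BJ)/def2-TZVP to within 0.7 kcal/mol: on a next step of the class computed alike allow for that much. For this step the sum is 41.3 kcal/mol and the barrier at B3LYP-D3(BJ)/def2-TZVP 40.6 kcal/mol: 0.7 kcal/mol apart, within the allowance.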